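What is the barrier of the step `[C-:9]#[O+:6].C[CH:2](C)[N:3]=[CH2:5]>>C[C:2](C)=[N:3][CH2:5][CH:9]=[O:6]` at each level of theory applied to the same saddle point?

Two bonds have to be made and one broken: C9-H2 and C5-C9 form, and C2-H2 breaks. H2 thus leaves C2, the carbon that carries the two methyl groups of `[CH2:5]=[N:3][CH:2](C)C`, and ends on C9, the carbon of `[C-:9]#[O+:6]`. C9 is also joined to C5, the methylene end of the same molecule. Three further bonds differ as drawn. C2-N3 rises to a double bond, and C5-N3 drops to a single bond. C9-O6 is drawn triple in the reactant and double in the product. Two molecules go in and one comes out, `C[C:2](C)=[N:3][CH2:5][CH:9]=[O:6]`, with the chain C2, N3, C5, C9, O6 in that order. At the saddle point five of the six named atoms form a ring, made up of C2, H2, C9, C5 and N3, and C9-O6 lies outside it.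

The saddle point and the minima on both sides were optimised at B3LYP-D3(BJ)/def2-SVP in gas phase, and every other level is a single point on those geometries. Two questions are open. What does going from the geometry's own level to each of the others do to the barrier? And what barrier stands at each level? What follows is electronic energy at B3LYP-D3(BJ)/def2-SVP in the gas phase wherever nothing else is named, with each barrier counted from the separated molecules.

One level keeps the basis set of the geometry's own level: in electronic energy in the gas phase, the change from B3LYP-D3(BJ)/def2-SVP to B3LYP/def2-SVP//B3LYP-D3(BJ)/def2-SVP raises the barrier, counted from the separated molecules, by 3.7 kcal/mol. The other two levels differ from it in both functional and basis set. For the first of these, in electronic energy in the gas phase, the change from B3LYP-D3(BJ)/def2-SVP to M06-2X/def2-TZVP//B3LYP-D3(BJ)/def2-SVP raises the barrier, counted from the separated molecules, by 8.0 kcal/mol. For the second, in electronic energy in the gas phase, the change from B3LYP-D3(BJ)/def2-SVP to ωB97M-V/def2-TZVP//B3LYP-D3(BJ)/def2-SVP raises the barrier, counted from the separated molecules, by 9.3 kcal/mol.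

Now to the barriers themselves, taken in the same order. The geometry's own level gives a barrier of 35.8 kcal/mol in electronic energy above the separated molecules at B3LYP-D3(BJ)/def2-SVP in the gas phase. The same saddle point has a barrier of 39.5 kcal/mol in electronic energy above the separated molecules at B3LYP/def2-SVP//B3LYP-D3(BJ)/def2-SVP in the gas phase. The next entry in the series is a barrier of 43.8 kcal/mol in electronic energy above the separated molecules at M06-2X/def2-TZVP//B3LYP-D3(BJ)/def2-SVP in the gas phase. The series closes with a barrier of 45.1 kcal/mol in electronic energy above the separated molecules at ωB97M-V/def2-TZVP//B3LYP-D3(BJ)/def2-SVP in the gas phase.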